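Read off the drawing of `Oc1c[nH][n:7][cH:6]1>>Oc1[cH+][nH][nH:7][c-:6]1`, a hydroxyl group sits on the ring carbon next to C6, and a nitrogen bearing its own hydrogen sits next to N7. The steps of one class all share one pattern of changing bonds between the same elements; in this step a hydrogen-nitrogen bond forms and a carbon-hydrogen bond breaks; the members are steps that start from one molecule, taken from two public data sets and computed anew. The sorting looks at the changing bonds and at which of them share an atom, at nothing beyond in the molecule; the members hold up to 9 non-hydrogen atoms. The reactant is a pyrazole, a five-membered ring of three carbons and two neighbouring nitrogens, with a hydroxyl group on the middle carbon. It is a neutral molecule with no formal charge on any atom. C6 is one of the two outer carbons and carries H6 as its only substituent; it is bonded directly to N7, which carries no hydrogen. C6-H6 breaks and N7-H6 forms in the same step. C6 and N7 are ring neighbours, so H6 ends on the atom adjacent to its old one. What is new in the product: N7 now bears the former H6, so both nitrogens carry a hydrogen; C6 bears no hydrogen and is drawn with a negative formal charge; the other outer carbon is drawn with a positive formal charge. These two charges stand on the carbons either side of the hydroxyl-bearing carbon, and they cancel over the molecule. In this class one molecule passes through the saddle point; level, geometries and harmonic frequencies: B3LYP-D3(BJ)/def2-SVP, gas phase; both barriers count from the minimum at the reactant end of the path. Vibrations keep half a quantum each even at absolute zero: the zero-point energy; its change on the way to the saddle point goes into the barrier. For this step the calculation gives 82.0 kcal/mol in electronic energy and 78.0 kcal/mol with zero-point energy: its correction is -4.0 kcal/mol. In the 197 steps counted for this class the median correction is -3.7 kcal/mol, four in five from -4.3 kcal/mol to -3.2 kcal/mol; this step's correction lies inside that range. On a further step of the class take 3.7 kcal/mol off the electronic barrier and keep a margin of 0.6 kcal/mol: that held in at least four of five counted steps. 82.0 kcal/mol less 3.7 kcal/mol leaves 78.3 kcal/mol; computed: 78.0 kcal/mol; the gap, 0.3 kcal/mol, lies inside the margin.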